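The methylthio member: `CC[C:7]#[N+:4][N-:3]C.CS[C:6]#[C:8]C>>CC[c:7]1[n:4][n:3](C)[c:6](SC)[c:8]1C`. The hydroxymethyl member: `CC[C:7]#[N+:4][N-:3]C.C[C:8]#[C:6]CO>>CC[c:7]1[n:4][n:3](C)[c:6](CO)[c:8]1C`. One class holds both reactions shown: taken from left to right as drawn, either one is a 1,3-dipolar cycloaddition of a nitrile imine to an alkyne.

Both left-hand sides hold the same nitrile imine, `CC[C:7]#[N+:4][N-:3]C`, with an ethyl group on C7, a C7-N4 triple bond, a formal positive charge on N4, and a formal negative charge and a methyl group on N3. Beside it stands an alkyne with a methyl group on C8: `CS[C:6]#[C:8]C` in the methylthio member, `C[C:8]#[C:6]CO` in the hydroxymethyl member. Each right-hand side is a single molecule with a five-membered ring of C7, N4, N3, C6 and C8: `CC[c:7]1[n:4][n:3](C)[c:6](SC)[c:8]1C` for the methylthio member, `CC[c:7]1[n:4][n:3](C)[c:6](CO)[c:8]1C` for the hydroxymethyl member. Two bonds are new on the right-hand side, C7-C8 and N3-C6, and they close that ring. Gone are the triple bonds C7-N4 and C8-C6 and the two formal charges; each of those two atom pairs remains bonded within the ring. The one group that changes is the one on C6. In the methylthio member a sulfur atom stands directly on C6; in the hydroxymethyl member a methylene carbon stands there, and it carries the hydroxyl oxygen. On each side the group sits on an atom whose bonds change: C6, an alkyne carbon on the left-hand side, a ring carbon bonded to N3 on the right-hand side.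

At neither level is a structure relaxed again: reactants and products stand as optimised at B3LYP-D3(BJ)/def2-SVP; lower means more negative or less positive, and a lower member is named only where the two differ by more than 1.0 kcal/mol; right-hand side less left-hand side, taken between the separate, relaxed molecules of the two sides: that is either member's reaction energy; gas phase and electronic energy are common to the four reaction energies. At B3LYP/def2-SVP the reaction energy of the methylthio member is -100.8 kcal/mol and that of the hydroxymethyl member -102.3 kcal/mol, so that the hydroxymethyl member lies 1.5 kcal/mol lower. At B3LYP-D3(BJ)/def2-SVP, -110.1 kcal/mol is computed as the reaction energy of the methylthio member, -111.0 kcal/mol as that of the hydroxymethyl member, 0.9 kcal/mol from each other: no lower member is named. On paper, the hydroxymethyl member's reaction forwards and the methylthio member's backwards add up to an exchange, whose energy is the hydroxymethyl member's reaction energy less the methylthio member's. Between B3LYP/def2-SVP and B3LYP-D3(BJ)/def2-SVP the shifts in reaction energy are -9.3 kcal/mol for the methylthio member, -8.7 kcal/mol for the hydroxymethyl member: the difference goes from -1.5 kcal/mol to -0.9 kcal/mol, a change of 0.6 kcal/mol. From 199 reactions of this class 190 pairs were formed and counted: a reaction energy shifts by 7.4 kcal/mol in the median, a difference by 0.5 kcal/mol (sizes only); eight in ten differences change by 1.1 kcal/mol at most; a lower member can be named at B3LYP/def2-SVP in 147 pairs: at B3LYP-D3(BJ)/def2-SVP the same member is lower in 132, the other in none, and the call is too close in 15; this pair is one of the pairs counted for the class. For one more pair from the class, carry the difference at B3LYP/def2-SVP over unchanged; eight times out of ten the difference at B3LYP-D3(BJ)/def2-SVP lies within 1.1 kcal/mol of that; of the 147 ranked pairs the ranking survives in 132; a difference changes by 0.5 kcal/mol in the median, a reaction energy on its own shifts by 7.4 kcal/mol: at least twice as much; what is measured is the change of level, not the error of either level. For this pair the rule is off by 0.6 kcal/mol, a miss within the 1.1 kcal/mol that covers eight pairs in ten; the ranking that can be given at B3LYP/def2-SVP, with the hydroxymethyl member lower, is too close to call at B3LYP-D3(BJ)/def2-SVP.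

How often such an estimate holds was counted on some computed cases of the class; for further cases it may hold less often.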